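`C[C@H:2]1[S:5][CH:9]=[C:7]1c1ccco1>>C/[CH:2]=[C:7](\c1ccco1)[CH:9]=[S:5]`

`CCC(=O)[C:7]1=[CH:9][S:5][C@H:2]1C>>CCC(=O)/[C:7]([CH:9]=[S:5])=[CH:2]\C`

Taken from left to right as drawn, the one reaction is a four-electron ring opening of a 2H-thiete and so is the other.

One change separates the two structures: the group on C7 is a 2-furyl ring in the 2-furyl member and a propanoyl group in the propanoyl member. The furan ring is attached through the ring carbon next to its oxygen, the propanoyl group through its carbonyl carbon.

On the left-hand side, both members are a four-membered ring of one sulfur and three carbons, with a methyl group on the saturated ring carbon. Atom by atom, the ring runs C2, S5, C9, C7 and back to C2, and C9-C7 is its double bond.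

On the right-hand side, both members are an open chain with a terminal sulfur. One bond breaks, S5-C2, and no new pair of atoms gets bonded. S5-C9 rises to a double bond. C7-C2 rises to a double bond as well. C9-C7 drops to a single bond.

The varied group sits on C7 on both sides, directly on an atom whose bonds change. C2 and C9 are its neighbours' positions one bond along, and S5 is further off.

Lower means more negative or less positive, and a lower member is named only where the two differ by more than 1.0 kcal/mol; structures are not part of the comparison: reactants and products are those optimised at B3LYP-D3(BJ)/def2-SVP for both levels; neither the kind of energy nor the medium changes: each number is an electronic reaction energy in the gas phase; one definition serves both members: right-hand side less left-hand side, taken between the reactant and the product, each at its lowest located minimum. The reaction energies at B3LYP-D3(BJ)/def2-SVP are -4.2 kcal/mol (the 2-furyl member) and -0.6 kcal/mol (the propanoyl member), so that the 2-furyl member lies 3.6 kcal/mol lower. The 2-furyl member has a reaction energy of 1.6 kcal/mol at ωB97M-V/def2-TZVP, the propanoyl member one of 3.2 kcal/mol; the difference comes to 1.6 kcal/mol, and the lower value belongs to the 2-furyl member. The difference, the propanoyl member's reaction energy less the 2-furyl member's, is what a formal exchange would cost or give: the propanoyl member's reaction forwards together with the 2-furyl member's backwards. Putting ωB97M-V/def2-TZVP in place of B3LYP-D3(BJ)/def2-SVP shifts the 2-furyl member's reaction energy by +5.8 kcal/mol and the propanoyl member's by +3.8 kcal/mol: the difference goes from +3.6 kcal/mol to +1.6 kcal/mol, a change of 2.0 kcal/mol. Within the class (54 counted pairs from 45 reactions), a reaction energy shifts by 6.2 kcal/mol in the median, a difference by 1.0 kcal/mol (sizes only); eight in ten differences change by 1.8 kcal/mol at most; 40 pairs can be ranked at B3LYP-D3(BJ)/def2-SVP, and at ωB97M-V/def2-TZVP the ranking is unchanged in 35, reversed in none and lost, as too close, in 5; this pair is part of that count. For one more pair from the class, the difference at ωB97M-V/def2-TZVP can be put equal to the one at B3LYP-D3(BJ)/def2-SVP, a rule that is off by 1.8 kcal/mol or less eight times out of ten; the ranking is kept in 35 of 40 ranked pairs; one reaction energy alone shifts by 6.2 kcal/mol in the median, at least double the 1.0 kcal/mol of a difference; whether either level is right in itself, these counts do not say. In this pair the difference changes by 2.0 kcal/mol, outside the rule's 1.8 kcal/mol; the 2-furyl member stays the lower member, at B3LYP-D3(BJ)/def2-SVP and at ωB97M-V/def2-TZVP.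

How often such an estimate holds was counted on some computed cases of the class; for further cases it may hold less often.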